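`CC(C)(C)c1cc[c:6]([O:9][C:1](C)=[S:5])cc1`

Bonds C6-S5 and C6-O9 are the two to be made and broken in `CC(C)(C)c1cc[c:6]([O:9][C:1](C)=[S:5])cc1>>CC(C)(C)c1cc[c:6]([S:5][C:1](C)=[O:9])cc1`. As drawn, from left to right, this step is a 1,3 shift of an aryl group from oxygen to sulfur in O-aryl thiono compounds. The reactant, `C[C:1](=[S:5])[O:9][c:6]1ccc(C(C)(C)C)cc1`, is a thiono ester of acetic acid: C1 carries a methyl group, a double bond to S5 and a single bond to O9, and O9 links C1 to the ring carbon C6. S5 has C1 as its sole partner on this side. C6 belongs to a benzene ring with a tert-butyl group para to it, and the two ring carbons flanking C6 each bear a hydrogen. The product, `C[C:1](=[O:9])[S:5][c:6]1ccc(C(C)(C)C)cc1`, is a thiol ester of acetic acid, with the para-tert-butylphenyl group on sulfur. C6-S5 is the new bond on the product side, and C6-O9 is gone. S5 joins C6 to C1 in the product, and O9 is bonded to C1 alone. C1-S5 drops to a single bond. O9-C1 rises to a double bond. O9, C1 and S5 make up a three-atom chain with C1 in the middle, and C6 is attached to one end of that chain in the reactant and to the other end in the product. Each reaction energy is taken between the reactant and the product, each at its lowest located minimum; both levels are run on one set of geometries, from B3LYP-D3(BJ)/def2-SVP; the comparison is of electronic energies in the gas phase. The reaction energy of this step is -11.1 kcal/mol at B3LYP-D3(BJ)/def2-SVP, -13.5 kcal/mol at B3LYP-D3(BJ)/def2-TZVP: the reaction energy shifts by -2.4 kcal/mol. Among the 253 steps counted for this class, the shift has a median of -2.4 kcal/mol, eight of ten from -2.9 kcal/mol to -2.2 kcal/mol; this step, one of those counted, lies inside that span. For a further step in this class, the class's rule gives that step's reaction energy at B3LYP-D3(BJ)/def2-TZVP as the one at B3LYP-D3(BJ)/def2-SVP less 2.4 kcal/mol, with a margin of 0.5 kcal/mol (how far that span reaches from its median); the margin is on the shift between the two levels alone, not on how accurate either level is. On this step -11.1 kcal/mol less 2.4 kcal/mol gives -13.5 kcal/mol, which is the value computed at B3LYP-D3(BJ)/def2-TZVP to the tenth; taken over unchanged, the value at B3LYP-D3(BJ)/def2-SVP would lie 2.4 kcal/mol from the one at B3LYP-D3(BJ)/def2-TZVP.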